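`CO[C@@H](Cc1ccccc1)C[C:7](CCc1ccccc1)=[O:3].[IrH+:1]<-1<-2<-3<-4<-5(<-[cH]6[cH]4[cH-]3[cH]2[cH]16)[N:5](S(=O)(=O)C)CC[NH2:6]5`

Our organic partner is a ketone, free of the metal, with C7 double-bonded to O3 and carrying a phenylethyl chain and a chain that bears a methoxy group and a benzyl group. We put the step on the board: `CO[C@@H](Cc1ccccc1)C[C:7](CCc1ccccc1)=[O:3].[IrH+:1]<-1<-2<-3<-4<-5(<-[cH]6[cH]4[cH-]3[cH]2[cH]16)[N:5](S(=O)(=O)C)CC[NH2:6]5>>CO[C@@H](Cc1ccccc1)C[C@H:7](CCc1ccccc1)[OH:3].[Ir+:1]<-1<-2<-3<-45([N:5](S(=O)(=O)C)CC[NH:6]5)<-[cH]5[cH]1[cH]2[cH]3[cH-]45`. Both geometries and energies come from OrbMol v2, which is a neural network potential. Now we read the metal side of the drawing. At the start Ir1 carries cyclopentadienyl and a mesylated ethylenediamine. The metal also holds H1, N6 holds H6, and the mesyl group sits on N5. The whole is neutral, as the charges drawn on the metal and on its ring cancel. The step is a transfer of two hydrogens, one from iridium and one from nitrogen, to a carbonyl group. By the drawing, C7-H1 and O3-H6 form, and Ir1-H1 and N6-H6 break. At the start and at the end the two molecules lie together as one complex.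

The forecaster saw the structures, the type of step, the method and a remark on the start, but no number. The forecaster pictured a concerted outer-sphere step, with the ketone staying off the metal, O3 held by a hydrogen bond to H6 while C7 approached H1, and hydride transfer leading proton transfer inside one saddle. It judged that the mesyl group made the proton on N6 more acidic and the hydride somewhat less rich, and that the unsubstituted cyclopentadienyl ring left this hydride only fairly strong. The forecaster judged the ketone, with its two alkyl chains, a poor electrophile, and it reasoned that the branched chain added mild steric cost while the inductive pull of the methoxy group gave slight activation. With a hydrogen-bonded start and little charge separation at the gas-phase saddle, it settled on a fairly low barrier. It took the product for an amido metal steadied by donation from nitrogen and by the sulfonyl group, with the alcohol probably still hydrogen-bonded to it, and it let the bonds lost roughly balance the alcohol gained, for a slightly uphill result. The forecaster reasoned that a slightly uphill step implied a central to slightly late saddle, and it set its distances around the hydride accordingly.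

Now we turn to the calculation. OrbMol v2 aims to copy ωB97M-V/def2-TZVPD, and a small network taught at that level on similar steps corrected its electronic energies. What does the climb cost? Electronic energies contain no zero-point energy, while a hydrogen moves in this step. Energies are gas-phase electronic energy, measured from the starting minimum. We find a 25.4 kcal/mol barrier. The start is one located arrangement of the partners, in one conformer, which need not be the lowest. The forecast of 11.0 kcal/mol for the barrier lay 14.4 kcal/mol too low. The end lies 12.3 kcal/mol above the start, which leaves a return barrier of 13.1 kcal/mol. The forecast of 3.5 kcal/mol for end minus start came out 8.8 kcal/mol too low.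

How far does the hydride travel? In the first minimum Ir1-H1 is 1.59 Å, at the saddle point 1.89 Å, and the forecast of 1.74 Å for Ir1-H1 in the transition structure came out 0.15 Å too short. C7-H1 runs from 1.22 Å at the saddle point to 1.10 Å in the second minimum, while on C7-H1 at the transition state the forecaster offered 1.50 Å, which is 0.28 Å too long. At the transition state the hydride lies nearer to carbon than to the metal but still bridges both, and the proton is on the move. Where does the proton stand? N6-H6 is 1.02 Å in the first minimum and 1.20 Å at the transition state, and in the second minimum O3-H6 comes to 0.98 Å. The saddle-point length of O3-H6 is left out, as the method fixes it less well. What happens to the carbonyl group? O3-C7 passes from 1.22 Å through 1.34 Å at the saddle to 1.43 Å. What angles do the two moving hydrogens make? At the saddle point the angle Ir1-H1-C7 comes to 155°, and the angle N6-H6-O3 is 168° at the saddle point. On the chelate we follow both nitrogens. Ir1-N6 is 2.09 Å in the transition structure, against 2.14 Å in the first minimum and 1.97 Å in the second minimum. Ir1-N5 is 2.09 Å in the first minimum, 2.06 Å at the saddle point and 1.99 Å in the second minimum. The earlier and later steps of the cycle were left out.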